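`C[C:1](=O)[O:7]/[CH:2]=[CH:3]\[C:9](c1ccccn1)=[O:8]>>C[C:1](=O)[O:8]/[C:9](c1ccccn1)=[CH:3]\[CH:2]=[O:7]`

`C[C:1](=O)[O:7]/[CH:2]=[CH:3]\[C:9](c1ccc(Cl)cc1)=[O:8]>>C[C:1](=O)[O:8]/[C:9](c1ccc(Cl)cc1)=[CH:3]\[CH:2]=[O:7]`

As drawn, from left to right, either reaction is a 1,5-shift of an acyl group between the two oxygens of an enol ester of a 1,3-dicarbonyl compound.

The reacting chain is the same in the 2-pyridyl member and the 4-chlorophenyl member. An acetyl group, with its carbonyl carbon C1, sits on O7; O7 is bonded to C2, C2 is joined by a double bond to C3, C3 is bonded to C9, and C9 carries the ketone oxygen O8. Each molecule is an enol acetate at one end of this chain and an aryl-type ketone at the other. In each reaction the bond O8-C1 forms and the bond O7-C1 breaks, and the acetyl group passes from O7 to O8. In the same step C9-C3 and C2-O7 each rise to a double bond, while O8-C9 and C3-C2 each drop to a single bond.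

The one group that is changed is the ring on C9. The 2-pyridyl member has a pyridine ring, joined through the carbon next to its nitrogen. The 4-chlorophenyl member has a benzene ring with a chlorine atom on the carbon opposite the point of attachment. C9 gains no bond to a new partner and loses none, and it stands next to O8, the atom that receives the acetyl group. Each product carries the acetyl group on O8, now an enol oxygen on C9, and ends in an aldehyde at C2, with O7 as its carbonyl oxygen.

Both media use one set of geometries, optimised in the gas phase; no lower barrier is named where the two lie within 1.0 kcal/mol; both members' barriers are counted from the reactant at its lowest located minimum; the numbers compared are electronic energies at B3LYP-D3(BJ)/def2-SVP.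

The 2-pyridyl member's barrier stands at 14.4 kcal/mol and the 4-chlorophenyl member's at 13.3 kcal/mol in the gas phase; the gap is 1.1 kcal/mol, and the lower barrier is the 4-chlorophenyl member's.

In a conductor-like polarizable continuum model of toluene one finds a barrier of 15.1 kcal/mol for the 2-pyridyl member and of 14.1 kcal/mol for the 4-chlorophenyl member; at 1.0 kcal/mol apart the two are too close to call.

Set against the gas phase, the conductor-like model of toluene moves the 2-pyridyl member's barrier by +0.7 kcal/mol and the 4-chlorophenyl member's by +0.8 kcal/mol; the gap, the 4-chlorophenyl member's barrier less the 2-pyridyl member's, goes from -1.1 kcal/mol to -1.0 kcal/mol: a move of 0.1 kcal/mol.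

Over 311 counted pairs, made of 235 reactions of this class, by size, the median move is 0.3 kcal/mol for a barrier and 0.2 kcal/mol for a gap, and eight gaps of ten move by 0.5 kcal/mol or less; 175 of the pairs have a gap that is called in the gas phase: in the conductor-like model of toluene the order is kept in 158 of these, turned round in none and too close to call in 17; this pair is among those counted.

Where a further pair of the class comes in, carry the gap over from the gas phase to the conductor-like model of toluene unchanged and allow 0.5 kcal/mol, which covers eight cases of ten; the barriers themselves move somewhat further: 0.3 kcal/mol in the median against 0.2 kcal/mol, less than twice as far; these numbers leave aside how near the continuum model comes to the truth.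

This pair's gap moves by 0.1 kcal/mol, within the allowance of 0.5 kcal/mol; the pair's order, called in the gas phase, comes too close to call in the conductor-like model of toluene.

How often such an estimate holds was counted on some computed cases of the class; for further cases it may hold less often.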